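`[CH2:1]=[NH+:4][CH2-:3].C[CH:8]=[CH2:7]>>C[C@H:8]1[CH2:3][NH:4][CH2:1][CH2:7]1`

`[CH2:1]=[NH+:4][CH2-:3].COC[CH:8]=[CH2:7]>>COC[C@@H:8]1[CH2:3][NH:4][CH2:1][CH2:7]1`

The two reactions shown share their class: either one, taken from left to right as drawn, is a 1,3-dipolar cycloaddition of an azomethine ylide to an alkene.

The methyl member and the methoxymethyl member have the same azomethine ylide on the left-hand side, `[CH2:1]=[NH+:4][CH2-:3]`: N4 links C1 and C3, C1-N4 is drawn double, N4 carries the positive formal charge and C3 the negative one. Beside it stands an alkene with the double bond C7-C8 and C7 as its unsubstituted methylene end: `C[CH:8]=[CH2:7]` in the methyl member, `COC[CH:8]=[CH2:7]` in the methoxymethyl member. The right-hand side of each reaction is one neutral molecule, `C[C@H:8]1[CH2:3][NH:4][CH2:1][CH2:7]1` and `COC[C@@H:8]1[CH2:3][NH:4][CH2:1][CH2:7]1` respectively, with a saturated ring of five atoms: C1, C7, C8, C3, N4. C1-C7 and C3-C8 are the two new bonds. No bond between labelled atoms is gone: C1-N4 drops to a single bond, and so does C7-C8. The one group that is changed, methyl in one member and methoxymethyl in the other, stands on C8, an atom of the new bond C3-C8, on both sides of the reaction. In the methoxymethyl group, one methylene carbon separates the oxygen from C8.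

A difference of 1.0 kcal/mol or less is too close to call; above that, the lower reaction energy is the more negative or less positive one; both reaction energies are defined alike: the difference between the separate, relaxed molecules of the two sides, with the left-hand side subtracted; the reaction energies compared are electronic ones, from the single level B3LYP-D3(BJ)/def2-SVP; the same structures, those optimised in the gas phase, are used in both media.

Taken in the gas phase, the reaction energy is -65.7 kcal/mol in the methyl member's case and -67.2 kcal/mol in the methoxymethyl member's; the difference comes to 1.5 kcal/mol, and the lower value belongs to the methoxymethyl member.

For the reaction energy in a conductor-like polarizable continuum model of acetonitrile the calculation returns -62.6 kcal/mol for the methyl member and -64.9 kcal/mol for the methoxymethyl member; the two differ by 2.3 kcal/mol, with the methoxymethyl member the lower.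

The difference, the methoxymethyl member's reaction energy less the methyl member's, is what a formal exchange would cost or give: the methoxymethyl member's reaction forwards together with the methyl member's backwards.

The step from the gas phase to the conductor-like model of acetonitrile changes the reaction energy of the methyl member by +3.1 kcal/mol and that of the methoxymethyl member by +2.3 kcal/mol; the difference reads -1.5 kcal/mol in the gas phase and -2.3 kcal/mol in the conductor-like model of acetonitrile and so changes by 0.8 kcal/mol.

For 603 counted pairs from 487 reactions of the class, the median sizes are 3.7 kcal/mol for the shift of a reaction energy and 0.6 kcal/mol for the change of a difference; in eight pairs out of ten the change stays at 1.1 kcal/mol or less; for the 488 pairs that can be ranked in the gas phase, the ranking in the conductor-like model of acetonitrile is the same in 466, reversed in none and too close to call in 22; this pair is one of the pairs counted for the class.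

For one more pair from the class, estimate the difference in the conductor-like model of acetonitrile by the one in the gas phase; eight times out of ten the two lie within 1.1 kcal/mol; the ranking is kept in 466 of 488 ranked pairs; one reaction energy alone shifts by 3.7 kcal/mol in the median, at least double the 0.6 kcal/mol of a difference; what is measured is the change of medium, not the error of the continuum model.

Held against that rule, this pair's difference changes by 0.8 kcal/mol, within the rule's 1.1 kcal/mol; the ranking is the same both times: the methoxymethyl member lies lower in the gas phase and in the conductor-like model of acetonitrile.

How often such an estimate holds was counted on some computed cases of the class; for further cases it may hold less often.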